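On seeing `Clc1cccc([C:3]([CH:6]=[C:1]=[O:2])=[O:5])c1.FC(F)(F)[CH:10]=[O:4]>>FC(F)(F)[C@H:10]1[O:5][C:3](c2cccc(Cl)c2)=[CH:6][C:1](=[O:2])[O:4]1`, one would expect the central ketene carbon C1 to be strongly electrophilic. The step drawn here, read from left to right, is a [4+2] cycloaddition of an alpha-oxoketene with a carbonyl compound to a 1,3-dioxin-4-one. Partner A is `[O:2]=[C:1]=[CH:6][C:3](=[O:5])c1cccc(Cl)c1`, which bears C1, O2, C3, O5 and C6, and partner B is `[O:4]=[CH:10]C(F)(F)F`, which bears O4 and C10.

In partner A, C1 carries O2 and is joined to C6, while C3 carries O5 and the chlorophenyl ring. In partner B, C10 carries O4 and the trifluoromethyl group. The chain O5, C3, C6, C1 has two ends, and the carbonyl group of partner B bridges them, so the drawn product holds a six-membered ring of C10, O5, C3, C6, C1 and O4. Two bonds form, O5-C10 and C1-O4. C3-C6 rises to a double bond. O5-C3 drops to a single bond, C6-C1 drops to a single bond, and C10-O4 drops to a single bond.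

The forecaster reasoned that an oxygen lone pair could add to C1 with little demand on the geometry of partner B. It reasoned that this would keep the barrier low. The forecaster judged that the trifluoromethyl group would make C10 very electrophilic, and that this would speed the reaction. C1-O4 was expected to be the shorter of the two new contacts at the transition state, and O5-C10 was expected to stay long there. The barrier was expected to stay low, and the transition state should lie early on the way to the ring.

The calculation locates a saddle point with a single imaginary frequency of 191i cm-1, and the path has a single stage. In that motion, O5-C10 makes up 29% of the stretching of the two forming bonds in the imaginary mode, and C1-O4 makes up 71% of the stretching of the two forming bonds in the imaginary mode. The optimised structure of the saddle point has O5-C10 at 2.00 Å at the transition state. The forecast of 2.30 Å for O5-C10 is 0.30 Å longer than the calculated value. The other forming bond stands at C1-O4 at 2.14 Å. The forecast of 1.90 Å for C1-O4 is 0.24 Å shorter than the calculated value. For comparison, the product carries O5-C10 at 1.41 Å at the product end of the path and C1-O4 at 1.40 Å.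

Bond orders are Wiberg bond orders in the IAO basis and charges are IAO charges, at B3LYP-D3(BJ)/def2-SVP. The forming bonds stand at a bond order of 0.27 for O5-C10 at the transition state and a bond order of 0.18 for C1-O4. Within partner A, the saddle point has a bond order of 1.23 for C3-C6, a bond order of 1.54 for O5-C3 and a bond order of 1.44 for C6-C1. The carbonyl group outside the ring shows a bond order of 2.11 for O2-C1, and the carbonyl group of partner B shows a bond order of 1.67 for C10-O4. O5-C10 has covered 26% of the way to its product bond order, and C1-O4 has covered 18% of the way to its product bond order. The two forming bonds have made 22% of their change in bond order on average. The blind forecast that the transition state would be early holds: the transition state is early.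

The electrons of the two partners are the next question. Between the molecules, partner A has given up 0.08 e of charge at the transition state, and partner B has taken up 0.08 e of charge at the transition state. The oxygen of partner B starts as O4 with a charge of -0.36 e at the reactant end of the path and arrives at O4 with a charge of -0.43 e at the transition state. Among the frontier orbitals of the separate molecules, the gap from the HOMO of partner B to the LUMO of partner A at B3LYP-D3(BJ)/def2-SVP, 6.2 eV, is larger than the gap from the HOMO of partner A to the LUMO of partner B at B3LYP-D3(BJ)/def2-SVP, 4.9 eV.

Energies come next. Barriers are counted from the separated molecules; unless something else is named they are given in electronic energy with zero-point energy, in the gas phase, at ωB97M-V/def2-TZVP//B3LYP-D3(BJ)/def2-SVP. Bending each partner into its saddle-point shape has a price: the electronic distortion energy of partner A at B3LYP-D3(BJ)/def2-SVP in the gas phase, 10.6 kcal/mol, is larger than that of partner B, 4.9 kcal/mol. Against these costs stands an electronic interaction energy of -20.5 kcal/mol between the two distorted partners at the transition state at B3LYP-D3(BJ)/def2-SVP in the gas phase. Across the whole step, the drawn change amounts to a reaction energy of -27.9 kcal/mol in electronic energy with zero-point energy between the separate, relaxed molecules of the two sides at ωB97M-V/def2-TZVP//B3LYP-D3(BJ)/def2-SVP in the gas phase. For the climb to the saddle point, the barrier in electronic energy with zero-point energy above the separated molecules in the gas phase, always with the saddle point and the minima on both sides as optimised at B3LYP-D3(BJ)/def2-SVP, comes to 2.0 kcal/mol at B3LYP-D3(BJ)/def2-TZVP, 3.5 kcal/mol at M06-2X/6-311+G(d,p) and 3.0 kcal/mol at ωB97M-V/def2-TZVP. The blind forecast of 7.0 kcal/mol for the barrier in electronic energy with zero-point energy above the separated molecules at ωB97M-V/def2-TZVP//B3LYP-D3(BJ)/def2-SVP in the gas phase lies 4.0 kcal/mol over the calculated value.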